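In `C#[C:4][C:7](=O)[NH:9][C:5](=O)O>>C#[C:4][C:5](=O)O.O=[C:7]=[NH:9]`, the bond to be made is C5-C4 and the bonds to be broken are C7-C4 and N9-C5. A carbon-carbon bond forms, a carbon-carbon bond breaks, a carbon-nitrogen bond breaks and a carbon-nitrogen single bond becomes a double bond: this pattern the step shares with the other members of its class, steps that start from one molecule, all from two public data sets, all recomputed alike. In the steps of one class the same bonds change and the same ones share an atom; the members have at most 10 non-hydrogen atoms. The reactant is a single open-chain molecule, a carbamic acid whose nitrogen carries a propioloyl group. Its backbone links a terminal alkyne through C4, the inner alkyne carbon, to the carbonyl carbon C7, then to N9, and ends at the carboxyl carbon C5. C4 bears a triple bond to the terminal carbon, which carries the one alkyne hydrogen. C7 bears a doubly bonded oxygen, and C4 and N9 are its other two neighbours. N9 bears one hydrogen and stands between the two carbonyl carbons. C5 bears a doubly bonded oxygen and a hydroxyl group. No atom carries a formal charge. At the saddle point, C4, C7, N9 and C5 are the reacting atoms and form a ring of four atoms. The step gives two molecules. One is propiolic acid, `C#[C:4][C:5](=O)O`, where C5 now bears C4 in the place of N9. The other is isocyanic acid, `[NH:9]=[C:7]=O`, where N9-C7 rises to a double bond, beside the double bond from C7 to its oxygen. Barriers from the minimum at the reactant end of the path, in electronic energy, in the gas phase, on geometries optimised at B3LYP-D3(BJ)/def2-SVP. This step's barrier is 79.5 kcal/mol at M06-2X/def2-TZVP and 78.3 kcal/mol at ωB97M-V/def2-TZVP: it moves by -1.2 kcal/mol. The 162 steps of its class computed alike show -0.3 kcal/mol in the median for that change, eight of ten between -1.4 kcal/mol and +1.0 kcal/mol: this step lies inside that span. In the median the class hardly moves, by -0.3 kcal/mol: what matters is the allowance; for a next step computed alike expect the barrier at ωB97M-V/def2-TZVP within 1.3 kcal/mol of its barrier at M06-2X/def2-TZVP plus the class's median: it held in eight of ten or more of these steps. With nothing added this step's barriers at M06-2X/def2-TZVP and at ωB97M-V/def2-TZVP lie 1.2 kcal/mol apart; with the median added the sum reads 79.2 kcal/mol and misses by 0.9 kcal/mol: within the allowance. The 162 steps counted include this step.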